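Take this reaction with me: `C[CH2:5][C:9][N:2](C)C>>C/[CH:5]=[CH:9]\[N:2](C)C`. Start with the groups on the left-hand structure. C9 carries a dimethylamino group through N2, and its only other neighbour is C5. C5 carries a methyl group and two hydrogens, one of them named H5. How many bonds does C9 have as drawn? Two, and no hydrogen among them, so this is a neutral carbene carbon with an amino group directly on it. Now the right-hand structure. N2 still sits on C9 and still holds its two methyl groups. C5 still holds its methyl group, but it keeps one hydrogen only, and the former H5 now stands on C9. A double bond joins C5 to C9, so the product is an enamine, with the dimethylamino group at one end of the double bond and the methyl group at the other.

What has to happen between the two? Do the count at each carbon. C9 has two bonds on the left and four on the right, counting the double bond as two. C5 has four on both sides. Nothing enters and nothing leaves, so reactant and product are isomers. Does any carbon or nitrogen change its neighbours? No: the chain of heavy atoms stays connected as it was. Which atom changes place, then? H5 alone, from C5 to the carbon next door, and that single shift turns the carbene into the enamine.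

How high is the saddle point of that shift? Each number in a solvent rests on single points at the gas-phase geometries, in electronic energy at B3LYP-D3(BJ)/def2-SVP, and is set against the gas phase; the barrier is counted from the minimum at the reactant end of the path; up to 0.5 kcal/mol counts as about the same. The calculation finds a barrier of 24.8 kcal/mol in the gas phase. In acetonitrile the conductor-like model raises the barrier by 1.6 kcal/mol and SMD raises it by 1.7 kcal/mol. In toluene the conductor-like model raises the barrier by 0.8 kcal/mol and SMD raises it by 0.6 kcal/mol. Acetonitrile leaves the barrier 0.8 kcal/mol above where toluene leaves it, both in the conductor-like model. By charge is meant the IAO charge. In the labels, C5 is the methylene carbon that gives up H5, C9 is the carbene carbon that takes it, N2 is the amine nitrogen on C9, and H5 is the hydrogen that shifts: H5-C5 breaks, H5-C9 forms and C5-C9 rises to a double bond. Signs aside, the named atoms bear about as much charge at the transition state as at the reactant end of the path. Of every 100 steps computed alike whose named atoms bear about as much charge, signs aside, at the transition state, acetonitrile in the conductor-like model lowers the barrier in 46, leaves it about the same in 36 and raises it in 18: this step is one of the 18 with the higher barrier; in SMD acetonitrile raises this step's barrier.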